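My starting point is what the forecaster thought on seeing `C=CC(=C)C(N)C=C`. The forecaster pictured a hydrogen passed around a ring of six atoms while a carbon-carbon bond gives way. I want to retrace that, then check it.

I read the drawn structures for myself. In `C=[CH:1][C:2](=C)[CH:8](N)[CH:7]=[CH2:4]` the hydrogen H1 sits on C1. C1 is joined to C2. C2 is joined to C8, which carries the amino group. C8 is joined to C7, and C7 to the terminal carbon C4. The ring of reacting atoms is H1, C1, C2, C8, C7, C4. Six atoms. I commit to that.

What has to change? H1-C1 breaks. C4-H1 forms. C8-C2 breaks. That splits the molecule in two: `C=[C:1]=[C:2]=C` and `[CH3:4]/[CH:7]=[CH:8]\N`. C1-C2 rises to a double bond. C8-C7 rises to a double bond. C4-C7 drops to a single bond. Good. The bookkeeping closes.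

Now the forecaster's reasoning on cost. The forecaster reasoned that a hydrogen on a trigonal carbon is held more strongly than allylic hydrogens, which it mistook for those usually passed on in this kind of step; in such a cleavage the hydrogen normally becomes allylic only in the product. The forecaster judged the fragment with three double bonds in a row to be a high-energy arrangement. It reasoned that the step should therefore cost energy overall. From that, the forecaster expected a transition state that lies late. The forecaster thought the amino group would help, since its lone pair could feed the developing C8-C7 double bond. It expected this help to trim the barrier, but it expected the penalties to remain. So a high barrier was guessed.

On geometry, the forecaster expected C8-C2 to be stretched well beyond a bonding distance. It expected H1-C1 to be elongated, with the hydrogen roughly midway between its two carbons.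

That is the forecast. Now I turn to the calculation.

Geometry comes first. I need starting values for the two bonds that break. The calculation gives H1-C1 measuring 1.10 Å at the reactant end of the path and C8-C2 measuring 1.53 Å. At the saddle point it gives C4-H1 at 1.34 Å and H1-C1 at 1.44 Å and C8-C2 at 2.27 Å at the transition state. Where does the hydrogen sit between its carbons? The calculation says that C4-H1 at the transition state, 1.34 Å, is shorter than H1-C1, 1.44 Å.

Lengths are one gauge. Bond orders are another. A convention before I use them: by bond order is meant the Wiberg bond order in the IAO basis, by charge the IAO charge. For the hydrogen transfer the calculation finds an H1-C1 bond order of 0.39 at the transition state and a C4-H1 bond order of 0.52. For the carbon-carbon cleavage it finds a C8-C2 bond order of 0.30. How far is that on the way from reactant to product? By the calculation, C8-C2 has made 69% of its change in bond order. For the two bonds to hydrogen, H1-C1 and C4-H1 are about equally far along at the transition state. Over the set, on average the three forming and breaking bonds stand at 60% of their change in bond order at the transition state.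

Does the change come in parts? According to the calculation, along the path the bonds change in one stage. It also assigns a synchronicity of 0.93 at the transition state.

Does charge build up on the moving hydrogen? The calculation puts H1 with a charge of 0.14 e at the reactant end of the path and then H1 with a charge of 0.13 e at the transition state. At the carbon with the amino group it gives C8 with a charge of 0.00 e at the reactant end of the path and C8 with a charge of 0.01 e at the transition state.

Now energy. The convention: the level is B3LYP-D3(BJ)/def2-SVP in the gas phase and the energies are given in electronic energy, unless something else is named; a barrier is counted from the minimum at the reactant end of the path. For the overall cost of the step the calculation gives a reaction energy of 31.5 kcal/mol in electronic energy between the minima at the two ends of the path at B3LYP-D3(BJ)/def2-SVP in the gas phase. For the climb it gives a barrier of 67.4 kcal/mol in electronic energy above the minimum at the reactant end of the path at B3LYP-D3(BJ)/def2-SVP in the gas phase. I check how this depends on the method. The calculation shows that on this one geometry the barrier in electronic energy above the minimum at the reactant end of the path in the gas phase comes to 75.0 kcal/mol at M06-2X/def2-TZVP, 77.5 kcal/mol at ωB97M-V/def2-TZVP and 67.4 kcal/mol at B3LYP-D3(BJ)/def2-SVP.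

Now the verdicts, guess by guess.

On the height of the climb: the blind forecast of 45.0 kcal/mol for the barrier in electronic energy above the minimum at the reactant end of the path at B3LYP-D3(BJ)/def2-SVP in the gas phase came out 22.4 kcal/mol too low.

On the place of the saddle point along the path: the blind forecast that the transition state would be late holds: the transition state is late.

On the bond from carbon to the migrating hydrogen: the blind forecast of 1.40 Å for H1-C1 at the transition state came out 0.04 Å too short, which counts as a hit.

On the carbon-carbon bond that opens: the forecast of 2.15 Å for C8-C2 came out 0.12 Å too short, which counts as a hit.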